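`CO[C:6](=[CH2:5])[O:8][CH2:9][C:7](c1ccccc1F)=[CH2:3]`

The question is how high the barrier of this step is, and what "the barrier" stands for when one saddle point can be quoted in several kinds of energy.

In the reactant, C6 carries a methoxy group, a double bond to the methylene carbon C5 and the oxygen O8. O8 links C6 to the methylene carbon C9. C9 is bonded to C7, which carries an ortho-fluorophenyl group and a double bond to the methylene carbon C3. The reaction as drawn is `CO[C:6](=[CH2:5])[O:8][CH2:9][C:7](c1ccccc1F)=[CH2:3]>>CO[C:6]([CH2:5][CH2:3][C:7](c1ccccc1F)=[CH2:9])=[O:8]`. C5-C3 forms and O8-C9 breaks. C6-O8 rises to a double bond and C9-C7 rises to a double bond, while C5-C6 drops to a single bond and C7-C3 drops to a single bond. At the transition state the reacting atoms form a ring of six atoms, and its shape is a boat.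

As drawn, from left to right, this step is a Claisen-type [3,3]-sigmatropic rearrangement of an allyl vinyl or allyl aryl ether, sulfide or amine.

The forecaster reasoned that the methoxy group on C6 should stabilise the transition state and bring the barrier below that of a plain allyl vinyl ether. The forecaster expected the ortho-fluorophenyl group on C7 to tighten the geometry of the transition state. It expected the boat to add eclipsing interactions and a poorer alignment of the two pi systems than a chair would have. The forecaster concluded that the barrier should sit above that of a chair. The forecaster expected the step to run downhill because an ester carbonyl would replace the double bond of the enol ether. It reasoned that a carbon-carbon single bond would also replace a carbon-oxygen single bond.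

For the energies, unless something else is named, an energy here is an electronic energy at ωB97M-V/def2-TZVP on geometries from B3LYP-D3(BJ)/def2-SVP in the gas phase and a barrier is counted from the reactant at its lowest located minimum. The calculation gives a barrier of 26.7 kcal/mol in electronic energy above the reactant at its lowest located minimum at ωB97M-V/def2-TZVP//B3LYP-D3(BJ)/def2-SVP in the gas phase. The blind forecast of 28.0 kcal/mol for the barrier in electronic energy above the reactant at its lowest located minimum at ωB97M-V/def2-TZVP//B3LYP-D3(BJ)/def2-SVP in the gas phase proved 1.3 kcal/mol too high, which counts as a hit.

Zero-point energy is the next term to bring in, and the step then shows a barrier of 25.4 kcal/mol in electronic energy with zero-point energy above the reactant at its lowest located minimum at ωB97M-V/def2-TZVP//B3LYP-D3(BJ)/def2-SVP in the gas phase. Enthalpy comes next, with a barrier of 25.2 kcal/mol in enthalpy above the reactant at its lowest located minimum at ωB97M-V/def2-TZVP//B3LYP-D3(BJ)/def2-SVP in the gas phase. The harmonic free energy appears as a barrier of 26.0 kcal/mol in free energy (harmonic, 1 atm) above the reactant at its lowest located minimum at ωB97M-V/def2-TZVP//B3LYP-D3(BJ)/def2-SVP in the gas phase.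

The treatment of low modes after Grimme places the entropy of each vibration between that of a harmonic oscillator and that of a free rotor, the closer to the rotor the softer the vibration, while zero-point energy and enthalpy stay harmonic. Under that treatment the step has a barrier of 25.7 kcal/mol in free energy (low modes after Grimme, 1 atm) above the reactant at its lowest located minimum at ωB97M-V/def2-TZVP//B3LYP-D3(BJ)/def2-SVP in the gas phase.

Going over to the molar standard state, the harmonic treatment yields a barrier of 26.0 kcal/mol in free energy (harmonic, 1 M) above the reactant at its lowest located minimum at ωB97M-V/def2-TZVP//B3LYP-D3(BJ)/def2-SVP in the gas phase. The treatment of low modes yields a barrier of 25.7 kcal/mol in free energy (low modes after Grimme, 1 M) above the reactant at its lowest located minimum at ωB97M-V/def2-TZVP//B3LYP-D3(BJ)/def2-SVP in the gas phase.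

That leaves where the step leads. The path shows a reaction energy that comes to -35.8 kcal/mol in electronic energy between the minima at the two ends of the path at B3LYP-D3(BJ)/def2-SVP in the gas phase. The step has a reaction energy that comes to -36.1 kcal/mol in electronic energy between the minima at the two ends of the path at ωB97M-V/def2-TZVP//B3LYP-D3(BJ)/def2-SVP in the gas phase. The two species show a reaction energy that comes to -36.1 kcal/mol in electronic energy between the reactant and the product, each at its lowest located minimum at ωB97M-V/def2-TZVP//B3LYP-D3(BJ)/def2-SVP in the gas phase. The blind forecast of -20.0 kcal/mol for the reaction energy in electronic energy between the reactant and the product, each at its lowest located minimum at ωB97M-V/def2-TZVP//B3LYP-D3(BJ)/def2-SVP in the gas phase proved 16.1 kcal/mol too high.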